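`CC(C)[C:9]1=[C:3](Cl)[C:10](=[O:5])[C:6](=[O:7])[O:2]1>>CC(C)[C:9]([C:3](Cl)=[C:10]=[O:5])=[O:2].[C-:6]#[O+:7]`

`Cl[C:3]1=[C:9](c2ccccn2)[O:2][C:6](=[O:7])[C:10]1=[O:5]>>[O+:7]#[C-:6].Cl[C:3]([C:9](c1ccccn1)=[O:2])=[C:10]=[O:5]`

As drawn, from left to right, either reaction is a loss of carbon monoxide from a furan-2,3-dione to an alpha-oxoketene.

The single change between the two structures is the group on C9: the isopropyl member bears an isopropyl group there, the 2-pyridyl member a 2-pyridyl group, joined through the ring carbon next to the pyridine nitrogen. Each reactant is a five-membered ring of one oxygen atom and four carbon atoms. Going round it in both members, O2 is bonded to C6, C6 to C10, C10 to C3, C3 to C9 and C9 back to O2. C6 carries the carbonyl oxygen O7, C10 carries the carbonyl oxygen O5, C3 carries chlorine, and C3-C9 is the ring's double bond. Two bonds break, O2-C6 and C6-C10, and no bond forms. C6 and O7 leave as carbon monoxide. As drawn, O2-C9 rises to a double bond, C10-C3 rises to a double bond, C6-O7 rises to a triple bond, and C3-C9 drops to a single bond. The organic product is an open chain: C9 is a ketone carbon bearing the varied group and O2, and it is bonded to C3, which holds the chlorine and forms the ketene unit with C10 and O5. The varied group stands on neither end of a breaking bond: its atom C9 is bonded to O2, an end of O2-C6.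

The numbers compared are barriers at B3LYP-D3(BJ)/def2-SVP in the gas phase; no lower barrier is named where the two lie within 1.0 kcal/mol; no structure is optimised anew for the other kind of energy: geometries and harmonic frequencies are those of B3LYP-D3(BJ)/def2-SVP; either member's barrier starts from the reactant at its lowest located minimum; the zero-point-corrected energy is the electronic energy plus the zero-point energy of the harmonic vibrations.

The barriers in electronic energy are 30.7 kcal/mol for the isopropyl member and 34.8 kcal/mol for the 2-pyridyl member; between the two lies a gap of 4.1 kcal/mol, the isopropyl member being the lower.

In the zero-point-corrected energy one finds a barrier of 27.9 kcal/mol for the isopropyl member and of 31.8 kcal/mol for the 2-pyridyl member; between the two lies a gap of 3.9 kcal/mol, the isopropyl member being the lower.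

From electronic energy to the zero-point-corrected energy the isopropyl member's barrier moves by -2.8 kcal/mol and the 2-pyridyl member's by -3.0 kcal/mol; the gap, the 2-pyridyl member's barrier less the isopropyl member's, goes from +4.1 kcal/mol to +3.9 kcal/mol: a move of 0.2 kcal/mol.

With 345 pairs of 238 reactions of this class counted, a single barrier moves by a median of 2.8 kcal/mol, the gap of a pair by a median of 0.1 kcal/mol, signs left aside; eight of ten gaps stay within 0.2 kcal/mol; where the gap is called in electronic energy, in 196 pairs, the order holds in the zero-point-corrected energy in 191, turns in none and is too close to call in 5; this pair is one of those counted.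

As for a further pair of this class, the gap in electronic energy stands for the gap in the zero-point-corrected energy, give or take 0.2 kcal/mol in eight cases of ten; against a gap's 0.1 kcal/mol, a barrier's own median move is 2.8 kcal/mol: twice as much or more; these numbers leave aside how near the harmonic treatment comes to the truth.

With 0.2 kcal/mol, the move of this pair's gap lies within the allowance of 0.2 kcal/mol; the order of the two holds, with the isopropyl member the lower in electronic energy as in the zero-point-corrected energy.

How often such an estimate holds was counted on some computed cases of the class; for further cases it may hold less often.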